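Which bonds have to be made and broken in `Brc1ccc([C:1]([CH:8]=[C:6]=[O:7])=[O:9])cc1.CO[C:3]#[CH:10]>>CO[c:3]1[o:9][c:1](-c2ccc(Br)cc2)[cH:8][c:6](=[O:7])[cH:10]1`?

As drawn, from left to right, this step is a [4+2] cycloaddition of an alpha-oxoketene with an alkyne to a 4H-pyran-4-one.

What are the two molecules on the left? One is the alpha-oxoketene: a ketone whose carbonyl carbon C1 bears a para-bromophenyl group and is joined through C8, a carbon with one hydrogen, to the ketene carbon C6 and its oxygen O7. The other is the alkyne, with a methoxy group on C3 and a hydrogen on C10.

What is new on the right? Two bonds form. O9-C3 links the ketone oxygen to the alkyne carbon that bears the methoxy group, and C6-C10 links the central ketene carbon to the alkyne carbon that bears the hydrogen.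

Which molecule stands on the right? It is a six-membered ring with one oxygen atom in it. The methoxy group and the para-bromophenyl group stand on the two ring carbons bonded to O9, and O7 is the ketone oxygen of the ring, on C6.

What is gone? No pair of bonded atoms comes apart; the change lies in the multiple bonds. O9-C1 drops to a single bond. C8-C6 drops to a single bond. C3-C10, a triple bond on the left, drops to a double bond. C1-C8 rises to a double bond.

Energies, geometries and harmonic frequencies alike come from B3LYP-D3(BJ)/def2-SVP, gas phase; both reaction energies are differences between the separate, relaxed molecules of the two sides, product side less reactant side; throughout this class two molecules become one; free energies are for ideal gases at 298.15 K, each species at 1 atm.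

For this step the calculation gives a reaction energy of -75.8 kcal/mol in electronic energy and of -55.9 kcal/mol in free energy: its correction is +19.9 kcal/mol.

The entropy term alone comes to +15.8 kcal/mol: the product is one molecule where two moved and turned freely, and that motion is now vibration; beside the entropy term stands +4.1 kcal/mol of zero-point energy and thermal enthalpy.

Whatever the class, over 22,021 computed steps in which two molecules become one, the largest with 28 non-hydrogen atoms, the corrections have their median at +18.1 kcal/mol; +16.1 kcal/mol to +19.7 kcal/mol holds four in five; where no class is known, add 18.1 kcal/mol to the electronic reaction energy and keep a margin of 2.0 kcal/mol. The margin is too narrow for some kinds of joining, though, whose correction is only about 15 kcal/mol.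

For the 277 steps counted in this class alone the correction has a median of +18.8 kcal/mol and spans +17.5 kcal/mol to +20.1 kcal/mol in four cases of five; the step told here stands inside that range.

For a further step of the class: add 18.8 kcal/mol to its electronic reaction energy to obtain the one in free energy; margin 1.3 kcal/mol, that range's farthest reach from its median; such a margin covers the correction alone and says nothing of how accurate either reaction energy is.

This step by the coarser rule: -57.7 kcal/mol, against -55.9 kcal/mol from the calculation, a gap of 1.8 kcal/mol, inside that rule's margin of 2.0 kcal/mol.

With the class known, -75.8 kcal/mol plus 18.8 kcal/mol comes to -57.0 kcal/mol, which leaves 1.1 kcal/mol to the computed -55.9 kcal/mol, inside the class's margin of 1.3 kcal/mol; here the class's rule comes nearer.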